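The reactant `[H]/[N:9]=[C:8](\N)[C:3]1(C)N[CH:6]1[CH2:5]N` holds a three-membered ring made of C3, C6 and a nitrogen. C3 bears a methyl group and the carbon C8, which is double-bonded to N9 and also carries an amino group. C6 bears C5, a methylene carbon with an amino group and the hydrogen H5.

Which bonds have to change to reach `C[C:3](N/[CH:6]=[CH:5]/N)=[C:8](N)[NH2:9]`? N9-H5 forms. C5-H5 breaks, and so does C3-C6, which opens the small ring. C6-C5 rises to a double bond, C8-C3 rises to a double bond, and C8-N9 drops to a single bond. The atoms H5, C5, C6, C3, C8 and N9 make up a ring of six at the saddle point.

What would one expect from the structures alone? The forecaster reasoned that the opening of the small ring should make the carbon-carbon cleavage cheaper than in an open chain. It reasoned that N9 should be a strongly basic acceptor for H5. The forecaster thought that the amino group on C5 and the ring nitrogen on C6 would stabilise positive character at these carbons. The forecaster argued that breaking a carbon-carbon and a carbon-hydrogen bond at once should nevertheless cost a good deal of energy. For the geometry, the forecaster expected the hydrogen transfer to be easy, so that the new bond to nitrogen should be shorter than the old bond to carbon and should have come further toward its product bond order.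

How long are the three bonds at the saddle point? The calculation gives N9-H5 at 1.34 Å and C5-H5 at 1.35 Å and C3-C6 at 1.97 Å at the transition state. On the new bond to nitrogen: the forecast of 1.27 Å for N9-H5 came out 0.07 Å too short, which counts as a hit. On the old bond to carbon: the forecast of 1.38 Å for C5-H5 came out 0.03 Å too long, which counts as a hit.

How far has each bond come? A word on the measure is needed here: the bond orders are of Wiberg's kind, in the IAO basis and the charges are IAO charges, at B3LYP-D3(BJ)/def2-SVP on the data set's geometries. The calculation finds an N9-H5 bond order of 0.43 at the transition state and a C5-H5 bond order of 0.46. As shares of the whole change: N9-H5 has made 46% of its change in bond order, and C5-H5 has made 50% of its change in bond order. On the two bonds to H5: the blind forecast that N9-H5 would be further along than C5-H5 at the transition state does not hold: C5-H5 and N9-H5 are about equally far along at the transition state. For the ring bond, C3-C6 has made 57% of its change in bond order at the transition state. The three bonds that only change their order show a C6-C5 bond order of 1.31, a C8-C3 bond order of 1.33 and a C8-N9 bond order of 1.38.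

How evenly do the changes go, and which side does the saddle point look like? The calculation gives a synchronicity of 0.95 at the transition state. On the average, the three forming and breaking bonds have made 51% of their change in bond order on average at the transition state, and the transition state is central.

Is H5 proton-like there? The calculation puts 0.20 e on H5 at the transition state, with -0.20 e on C5 and -0.52 e on N9.

How high is the barrier? On the convention: what follows is electronic energy at B3LYP-D3/TZVP in the gas phase wherever nothing else is named, with each barrier counted from the reactant as the data set optimised it on its own. The RGD1 data set gives the energies, at B3LYP-D3/TZVP; ours, on the set's geometries, are the bond orders and charges, at B3LYP-D3(BJ)/def2-SVP; the set assigned the saddle point to this reaction with a trained classifier, and it reports no path followed from it at a DFT level. The calculation gives a barrier in electronic energy at B3LYP-D3/TZVP in the gas phase (above the reactant as the data set optimised it on its own) that comes to 40.3 kcal/mol. On this height: the blind forecast of 30.0 kcal/mol for the barrier in electronic energy at B3LYP-D3/TZVP in the gas phase (above the reactant as the data set optimised it on its own) came out 10.3 kcal/mol too low.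

How do the two sides compare? The calculation gives a -2.4 kcal/mol reaction energy in electronic energy at B3LYP-D3/TZVP in the gas phase (between the molecules of the two sides, each as the data set optimised it on its own). For the way back it gives a reverse barrier in electronic energy at B3LYP-D3/TZVP in the gas phase (above the product as the data set optimised it on its own) that comes to 42.7 kcal/mol.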